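`C[Se@:7](=[O:5])[C@@:6](C)(Cc1c(F)c(F)c(F)c(F)c1F)[CH3:1]`

Let us start with what you can read straight off the drawing. The selenium atom Se7 carries a methyl group and the oxygen O5, and it is bonded to the carbon C6. Besides Se7, C6 carries three carbon groups: a plain methyl group, the methyl carbon C1, and a methylene group that links it to a benzene ring with five fluorine atoms. C1 holds H1, one of its three hydrogens. Trace the chain from O5 through Se7 and C6 to C1 and you arrive at H1.

Here is the reaction as drawn: `C[Se@:7](=[O:5])[C@@:6](C)(Cc1c(F)c(F)c(F)c(F)c1F)[CH3:1]>>C[Se:7][OH:5].C[C:6](Cc1c(F)c(F)c(F)c(F)c1F)=[CH2:1]`.

The step drawn here, read from left to right, is a selenoxide syn elimination.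

Now compare the two sides. On the right, selenium keeps its methyl group and O5, and the former H1 now sits on O5, in `C[Se:7][OH:5]`. The rest of the molecule leaves as the alkene `[CH2:1]=[C:6](C)Cc1c(F)c(F)c(F)c(F)c1F`, with its fluorinated ring still in place. You can therefore name the bonds involved: H1-O5 forms, H1-C1 breaks and C6-Se7 breaks. C1-C6 rises to a double bond, and O5-Se7 drops to a single bond.

Before you follow the path, you need the terms of the account. What follows is electronic energy at B3LYP-D3(BJ)/def2-SVP in the gas phase, with each barrier counted from the minimum at the reactant end of the path, wherever nothing else is named. The bond orders are of Wiberg's kind, in the IAO basis and the charges are IAO charges.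

Keep your eye on H1, on O5 and on the bond C6-Se7: the point at 25% of the stretch of the path in which the bonds change has an electronic energy at B3LYP-D3(BJ)/def2-SVP in the gas phase of 9.8 kcal/mol above the minimum at the reactant end of the path, with 1.83 Å for H1-O5 (bond order 0.09), 1.12 Å for H1-C1 (0.85), 2.36 Å for C6-Se7 (0.64).

Where does the transition state lie? The transition state is reached at 53% of the stretch of the path in which the bonds change.

How high is the barrier there? The calculation finds a barrier of 17.1 kcal/mol above the minimum at the reactant end of the path, in electronic energy at B3LYP-D3(BJ)/def2-SVP in the gas phase. Right beside it stands a barrier of 25.4 kcal/mol above the minimum at the reactant end of the path, in electronic energy at ωB97M-V/def2-TZVP//B3LYP-D3(BJ)/def2-SVP in the gas phase.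

How far have the bond changes come at the transition state? Judged by how far the bond changes have come at the transition state, 46% on average (under 40% early, over 60% late), the transition state is central; the per cent of the stretch says where it lies on the way, which is another measure.

Do the bonds change together or one after the other? Along the path H1-C1 and H1-O5 change together. For those two bonds, you can place the midpoints on the path: H1-O5 is half changed at 54% of the stretch of the path in which the bonds change, and H1-C1 is half changed at 54% of that stretch.

And what about the bond between selenium and carbon? C6-Se7 is half changed at 53% of that stretch. Along the path the bonds change in one stage.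

Return to H1, C1 and Se7 once more: the point at 100% of the stretch of the path in which the bonds change has an electronic energy at B3LYP-D3(BJ)/def2-SVP in the gas phase of 0.6 kcal/mol above the minimum at the reactant end of the path, with 0.98 Å for H1-O5 (bond order 0.80), 1.94 Å for H1-C1 (0.07), 2.93 Å for C6-Se7 (0.07).

At 100% of that stretch the path is not yet at its end: the energy there lies 6.2 kcal/mol above the minimum at the product end of the path. The step has a reaction energy that comes to -5.6 kcal/mol between the minima at the two ends of the path, in electronic energy at B3LYP-D3(BJ)/def2-SVP in the gas phase.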